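Notes to self on this one step, starting from the drawing: `C[N+:6](C)(C)[N-:8][C:5](=[O:7])[CH2:3]C1OCCO1>>C[N:6](C)C.C1COC([CH2:3][N:8]=[C:5]=[O:7])O1`. On the left, N6 carries three methyl groups and a formal plus charge, and its neighbour N8 carries a formal minus charge. N8 is also bonded to the carbonyl carbon C5, which holds O7. C3 is a methylene group between C5 and a carbon of a five-membered ring with two oxygens. That ring stays intact on the right, where the products are `CN(C)C` and `O=C=NCC1OCCO1`.

As drawn, from left to right, this step is a Curtius-type rearrangement of an N-acyl aminimide, the carbon group passing from the acyl carbon to nitrogen as the tertiary amine leaves.

Bookkeeping: C3-N8 forms, C3-C5 breaks and N8-N6 breaks. C5-N8 rises to a double bond. Open questions: does everything change in a single stage? Which goes first, N8-N6 or C3-C5? Where does the charge go as the nitrogens part?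

Go to the geometry. The two breaking bonds start from C3-C5 measuring 1.52 Å at the reactant end of the path and N8-N6 measuring 1.47 Å. The saddle point shows C3-N8 at 1.99 Å and C3-C5 at 1.78 Å and N8-N6 at 2.26 Å at the transition state. The new bond ends up as C3-N8 measuring 1.43 Å at the product end of the path.

Charges are IAO charges and bond orders are Wiberg bond orders in the IAO basis, at B3LYP-D3(BJ)/def2-SVP. How far has each bond come at the saddle point? In the calculation, N8-N6 stands at 78% of its change in bond order at the transition state, C3-C5 stands at 49% of its change in bond order and C3-N8 stands at 35% of its change in bond order. For the two breaking bonds, the bond order of C3-C5 at the transition state, 0.49, is larger than that of N8-N6, 0.21. Around C5 the optimised structure has C5-N8 with a bond order of 1.74 at the transition state and C5-O7 with a bond order of 1.69.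

Where does this point lie between the two ends? The three forming and breaking bonds have made 54% of their change in bond order on average, and this is a central transition state. On the sequence, along the path the bonds change in one stage, and along the path N8-N6 changes before C3-C5. Also, along the path C3-N8 lags behind N8-N6.

Now the charges. The reactant has a charge of 0.17 e on N6 at the reactant end of the path and a charge of -0.47 e on N8. The saddle point has a charge of -0.13 e on N6 at the transition state and a charge of -0.31 e on N8.

Energies next. Unless something else is named, an energy here is an electronic energy at ωB97M-V/def2-TZVP on geometries from B3LYP-D3(BJ)/def2-SVP in the gas phase and a barrier is counted from the reactant at its lowest located minimum. How high is the climb? The calculation gives a barrier that comes to 39.5 kcal/mol in electronic energy above the reactant at its lowest located minimum at ωB97M-V/def2-TZVP//B3LYP-D3(BJ)/def2-SVP in the gas phase. And where does the step end? It ends with a -16.1 kcal/mol reaction energy in electronic energy between the separate, relaxed molecules of the two sides at ωB97M-V/def2-TZVP//B3LYP-D3(BJ)/def2-SVP in the gas phase.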